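What can be seen before anything is computed? The forecaster saw the structures and the bonds that change, and it saw no number from the calculation. What it lacked was any energy, distance or charge. The drawing before it was `N[N:1]1[CH:9]=[N:7]C[CH2:6]1>>N/[N:1]=[CH:9]/[N:7]1C[CH2:6]1`. In the five-membered ring of the reactant, N1 carries the amino group and is bonded to C6 and C9, C9 is double-bonded to N7, and one further ring carbon joins N7 to C6. C6-N7 forms, C6-N1 breaks, N1-C9 rises to a double bond and C9-N7 drops to a single bond. The five-membered ring thus gives way to a three-membered ring of N7, C6 and that further carbon.

The forecaster pictured a single shift of C6 across the three atoms N1, C9 and N7. It reasoned that C6 would have to pass over with both partial bonds long. The forecaster argued that N1 and N7 would stand close together in the ring, and it expected C6 to sit roughly equidistant from them. The forecaster judged that the step would cost energy, since the product would carry a three-membered ring and, it mistakenly supposed, lose the delocalized amidine, which in fact remains across N1, C9 and N7, its delocalization at most weakened. It thought the amino group on N1 would offset little of that cost. It expected C6-N7 to come out equal in length to C6-N1 or slightly shorter. The forecaster concluded that the transition state would lie late on the path. The forecaster inferred a figure for the barrier and one for each partial bond.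

Does one saddle point carry the whole change? The optimised saddle point has a single imaginary frequency of 467i cm-1, and the path runs in one stage. Which bond carries that motion? Of the stretching of the two forming and breaking bonds in the imaginary mode, C6-N7 makes up 81%, and of the stretching of the two forming and breaking bonds in the imaginary mode, C6-N1 makes up 19%.

Any height needs a convention first: barriers are counted from the minimum at the reactant end of the path; unless something else is named they are given in electronic energy, in the gas phase, at ωB97M-V/def2-TZVP//B3LYP-D3(BJ)/def2-SVP. For the step as a whole the calculation gives a reaction energy of 26.3 kcal/mol in electronic energy between the minima at the two ends of the path at ωB97M-V/def2-TZVP//B3LYP-D3(BJ)/def2-SVP in the gas phase. And how high is the pass on the way there? With the saddle point and the minima on both sides kept as optimised at B3LYP-D3(BJ)/def2-SVP, the barrier in electronic energy above the minimum at the reactant end of the path in the gas phase comes to 69.9 kcal/mol at B3LYP-D3(BJ)/def2-SVP, 76.4 kcal/mol at M06-2X/def2-TZVP and 75.8 kcal/mol at ωB97M-V/def2-TZVP. The blind forecast of 50.0 kcal/mol for the barrier in electronic energy above the minimum at the reactant end of the path at ωB97M-V/def2-TZVP//B3LYP-D3(BJ)/def2-SVP in the gas phase lies 25.8 kcal/mol under the calculated value.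

Next, the distances around C6. For the bond that breaks, the calculation has a C6-N1 distance of 1.47 Å at the reactant end of the path and a C6-N1 distance of 2.49 Å at the transition state. The forecast of 2.05 Å for C6-N1 is 0.44 Å shorter than the calculated value. For the bond that forms, the computed path has a C6-N7 distance of 2.14 Å and a C6-N7 distance of 1.44 Å at the product end of the path. The blind forecast of 2.00 Å for C6-N7 at the transition state is 0.14 Å shorter than the calculated value and counts as a hit. Against the guess that it would sit roughly equidistant from N1 and N7, C6 lies clearly nearer to N7 at the transition state.

How far has each bond come at that point? That takes bond orders, and the bond orders are of Wiberg's kind, in the IAO basis and the charges are IAO charges, at B3LYP-D3(BJ)/def2-SVP. Around C6 the saddle point has a C6-N7 bond order of 0.47 at the transition state and a C6-N1 bond order of 0.27. Across N1, C9 and N7 it has an N1-C9 bond order of 1.58 and a C9-N7 bond order of 1.38. What of the charges on the nitrogens? The calculation has -0.12 e on N1 at the reactant end of the path and -0.27 e on N1 at the transition state. N7 shows -0.35 e on N7 at the reactant end of the path and -0.34 e on N7 at the transition state.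

Counted between the two ends of the path, C6-N7 has made 47% of its change in bond order, and C6-N1 has made 73% of its change in bond order. The two forming and breaking bonds have made 60% of their change in bond order on average. Along the path C6-N7 lags behind C6-N1. Now the place of the saddle point along the path: the blind forecast that the transition state would be late does not hold: the saddle point is central.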